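A: The bonds to make and break can be read off `Oc1c(cc(c2c1cccc2)Br)C(N(C[CH:4]=[CH2:2])c1c(Cl)cc(c[c:1]1)N)=O>>[CH2:2]1[CH:4]CN(C(c2c(c3c(c(c2)Br)cccc3)O)=O)c2[c:1]1cc(cc2Cl)N`. C2-C1 forms, C2-C4 turns into a single bond, and no bond breaks as drawn.

B: Where is the unpaired electron on each side?

A: In the reactant it is on C1, a ring carbon next to the one that bears the amide nitrogen. In the product it is on C4. This is a six-membered ring closure by an aryl radical onto an allyl group.

B: What stands on or next to the reacting atoms?

A: C2 is the terminal methylene carbon of the allyl group. C4 is its inner carbon, joined through a methylene group to the amide nitrogen. That nitrogen also carries the acyl group, a naphthalene ring with bromine and hydroxyl on it. On the ring of C1, chlorine stands on the other neighbour of the nitrogen-bearing carbon, and the amino group stands meta to C1.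

B: So how long are the two bonds at the transition state, the one forming and the one losing its double-bond character?

A: The computation gives C2-C1 measuring 2.34 Å in the transition structure, beside C2-C4 at 1.34 Å at the saddle point.

B: And on the two sides of it?

A: The alkene bond appears as C2-C4 at 1.32 Å at the start of the path, and as C2-C4 at 1.49 Å at the end of the path. The new ring bond appears as C2-C1 at 1.51 Å at the path's end.

B: What is the barrier, and where does the step come out?

A: For the energies, the scale is gas-phase free energy (Grimme's treatment of low modes, 298 K, 1 atm), from the minimum on the reactant side. The source of both geometries and energies is OrbMol v2 (a neural network potential). The step has a 4.8 kcal/mol barrier. It comes out with a -37.7 kcal/mol reaction energy from start to end of the path. The barrier rests on one initial conformer. The potential was built to copy ωB97M-V in def2-TZVPD.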